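Before any energy is quoted, what do the drawn structures say? In `CO/[CH:6]=[CH:1]/C#N` the double bond C6-C1 carries a methoxy group on C6 and a cyano group on C1. In `C[C:7](=[O:8])[O:2][OH:9]` the oxygen O9 bears H9 and is joined through O2 to the carbonyl carbon C7, whose other oxygen is O8 and whose remaining neighbour is a methyl group.

What has to change to reach `CO[C@H:6]1[C@H:1](C#N)[O:9]1` and `C[C:7]([OH:8])=[O:2]`? C6-O9 forms and C1-O9 forms, so O9 ends up in a three-membered ring with the two carbons. C6-C1 drops to a single bond. O9-O2 breaks, O9-H9 breaks, and H9-O8 forms. C7-O8 drops to a single bond and O2-C7 rises to a double bond, so the two oxygens on C7 exchange their roles in the acid that leaves.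

All of this is written as one step, and a sceptic asks at once what a barrier for it means. From which starting point is it counted, which kind of energy is it, and where do the structures come from? The convention has to be fixed here: unless something else is named, an energy here is an electronic energy at B3LYP-D3(BJ)/def2-SVP in the gas phase, and a barrier is counted from the separated molecules. The saddle point and the minima on both sides were optimised there; the other two levels are single points on those structures.

How high is the barrier at the level that gave the structures? The answer of the calculation is a barrier in electronic energy above the separated molecules at B3LYP-D3(BJ)/def2-SVP in the gas phase that comes to 16.2 kcal/mol. What do the same structures yield with the other method and its split-valence basis set? There one finds a barrier in electronic energy above the separated molecules at M06-2X/6-31G(d)//B3LYP-D3(BJ)/def2-SVP in the gas phase that comes to 30.8 kcal/mol. And with the triple-zeta basis set that adds diffuse functions? The result is a barrier in electronic energy above the separated molecules at M06-2X/6-311+G(d,p)//B3LYP-D3(BJ)/def2-SVP in the gas phase that comes to 29.8 kcal/mol.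

Does the energy of the whole step depend on the level as well? Computed where the structures were found, it is a reaction energy in electronic energy between the separate, relaxed molecules of the two sides at B3LYP-D3(BJ)/def2-SVP in the gas phase that comes to -40.1 kcal/mol. The first single point returns a reaction energy in electronic energy between the separate, relaxed molecules of the two sides at M06-2X/6-31G(d)//B3LYP-D3(BJ)/def2-SVP in the gas phase that comes to -46.4 kcal/mol. The second returns a reaction energy in electronic energy between the separate, relaxed molecules of the two sides at M06-2X/6-311+G(d,p)//B3LYP-D3(BJ)/def2-SVP in the gas phase that comes to -47.7 kcal/mol.

What remains is the distance of each barrier from the starting level, in the same order. Set against B3LYP-D3(BJ)/def2-SVP, M06-2X/6-31G(d)//B3LYP-D3(BJ)/def2-SVP raises the barrier, counted from the separated molecules, by 14.6 kcal/mol, both in electronic energy in the gas phase. Set against B3LYP-D3(BJ)/def2-SVP, M06-2X/6-311+G(d,p)//B3LYP-D3(BJ)/def2-SVP raises the barrier, counted from the separated molecules, by 13.6 kcal/mol, both in electronic energy in the gas phase.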